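`C[C:8]#[N+:7][O-:6].COC[C:3]#[CH:2]>>COC[c:3]1[o:6][n:7][c:8](C)[cH:2]1`

`FC(F)(F)[C:8]#[N+:7][O-:6].COC[C:3]#[CH:2]>>COC[c:3]1[o:6][n:7][c:8](C(F)(F)F)[cH:2]1`

Taken from left to right as drawn, each of the two reactions is a 1,3-dipolar cycloaddition of a nitrile oxide to an alkyne.

Single change between the two: the methyl group on C8 in the methyl member is a trifluoromethyl group in the trifluoromethyl member. Left-hand side of each reaction: two molecules. One is the nitrile oxide, a chain of C8, N7 and O6, with a triple bond C8-N7, a positive formal charge on N7 and a negative one on O6. The other is the same alkyne in both members, a triple bond C2-C3 with hydrogen on C2 and a methoxymethyl group on C3. Right-hand side: one molecule, a five-membered ring of C3, O6, N7, C8 and C2. Two bonds are new on the right, C8-C2 and O6-C3, and they close the ring. No bond is gone outright: what is gone is the triple bond in C8-N7 and in C2-C3, each now a ring bond, and the two formal charges. The changed group sits directly on C8 on each side: on the left on the end carbon of the nitrile oxide, on the right on the ring carbon between N7 and C2. That puts it on an atom whose bonds change, one end of the new C8-C2 bond.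

The same structures, optimised at B3LYP-D3(BJ)/def2-SVP, are used for both kinds of energy, and the harmonic frequencies come from that level; one definition serves both members: right-hand side less left-hand side, taken between the separate, relaxed molecules of the two sides; the four reaction energies are computed at B3LYP-D3(BJ)/def2-SVP for the gas phase; reaction energies are ranked with their signs, the more negative being the lower, and not ranked at 1.0 kcal/mol or less apart; free energy is meant at 298.15 K, with each molecule as an ideal gas at 1 atm; a product that is one molecule has less free motion than the two reactants had, and only the free energy counts that loss of entropy.

In electronic energy the methyl member shows a reaction energy of -82.6 kcal/mol, the trifluoromethyl member one of -88.8 kcal/mol; the trifluoromethyl member's reaction energy is the lower of the two, by 6.2 kcal/mol.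

The methyl member's reaction energy in free energy amounts to -65.5 kcal/mol, the trifluoromethyl member's to -70.6 kcal/mol; the two differ by 5.1 kcal/mol, with the trifluoromethyl member the lower.

The difference, the trifluoromethyl member's reaction energy less the methyl member's, is what a formal exchange would cost or give: the trifluoromethyl member's reaction forwards together with the methyl member's backwards.

From electronic energy to free energy, +17.1 kcal/mol is the shift of the methyl member's reaction energy and +18.2 kcal/mol that of the trifluoromethyl member's; the difference reads -6.2 kcal/mol in electronic energy and -5.1 kcal/mol in free energy and so changes by 1.1 kcal/mol.

From 172 reactions of this class 245 pairs were formed and counted: by size, reaction energies shift by 17.8 kcal/mol in the median and differences change by 0.7 kcal/mol; eight in ten differences change by no more than 1.3 kcal/mol; of 156 pairs with a lower member in electronic energy, that member is still the lower in free energy in 143, the other one in none, and the call is too close in 13; the pairs counted for the class include this pair.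

For one more pair from the class, take the difference as it stands in electronic energy and use that value in free energy: eight pairs out of ten stay within 1.3 kcal/mol; the ranking is kept in 143 of 156 ranked pairs; one reaction energy alone shifts by 17.8 kcal/mol in the median, at least double the 0.7 kcal/mol of a difference; the accuracy of the harmonic treatment is not what these counts test.

In this pair the difference changes by 1.1 kcal/mol, within the rule's 1.3 kcal/mol; the trifluoromethyl member stays the lower member, in electronic energy and in free energy.

How often such an estimate holds was counted on some computed cases of the class; for further cases it may hold less often.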